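The reaction `N#CC[N:2]=[N+:6]=[N-:4].CC/[CH:5]=[CH:7]/C=O>>CC[C@@H:5]1[N:2](CC#N)[N:6]=[N:4][C@H:7]1C=O` asks for two new bonds, N2-C5 and N4-C7. N2-N6 drops to a single bond, and C5-C7 drops to a single bond as well. N6-N4 is drawn as a double bond on both sides of the arrow. Reading the left-hand side atom by atom identifies the partners. The azide is a chain of three nitrogens: N2 carries a cyanomethyl group, N6 stands in the middle with a formal positive charge, and N4 is the terminal atom with a formal negative charge. In the alkene, C5 and C7 are the double-bonded carbons; C5 carries an ethyl group and C7 a formyl group. The labels fix the orientation of the addition: the substituted nitrogen N2 goes to the ethyl-bearing carbon C5, and the terminal nitrogen N4 goes to the formyl-bearing carbon C7. With N2-C5 and N4-C7 in place, the atoms C5, N2, N6, N4 and C7 make up a five-membered ring in the product. Inside that ring N6 and N4 share a double bond, N2 is a neutral nitrogen bearing the cyanomethyl group, and the formal charges of the azide are gone. C5 and C7 are now saturated ring carbons with one hydrogen each, and each is a stereocentre: C5 holds the ethyl group and N2, while C7 holds the formyl group and N4. The cyano, ethyl and formyl groups come through the reaction with their own bonds untouched. At the saddle point of this step the formyl group is s-cis to the reacting C5-C7 double bond, and the reacting atoms form a ring of five atoms. How high does this saddle point stand? No structure was relaxed in a solvent: each number there rests on single points at the gas-phase geometries and is set against the gas phase; energies are electronic, at B3LYP-D3(BJ)/def2-SVP, the barrier counted from the complex of the two partners; 0.5 kcal/mol or less counts as about the same. For this cycloaddition the calculation finds a barrier of 15.4 kcal/mol in the gas phase. In acetonitrile the conductor-like model leaves the barrier unchanged to the tenth of a kcal/mol and SMD lowers it by 0.3 kcal/mol: both count as about the same as in the gas phase. In toluene the conductor-like model raises the barrier by 0.1 kcal/mol and SMD lowers it by 0.3 kcal/mol: both count as about the same as in the gas phase. Between the two solvents in the conductor-like model the barrier differs by 0.1 kcal/mol, which counts as about the same. Charges are IAO charges. The labelled atoms are the azide nitrogens N2, N6 and N4 and the alkene carbons C5 and C7, at which N2-C5 and N4-C7 form, N2-N6 and C5-C7 drop to a single bond, and N6-N4 is drawn double on both sides. Signs aside, the labelled atoms bear 0.23 e less charge at the transition state than at the reactant end of the path. In every 100 steps computed alike whose labelled atoms bear over 0.10 e less charge, signs aside, at the transition state, acetonitrile in the conductor-like model lowers the barrier in 31, raises it in 33 and leaves it about the same in 36: this step belongs to the 36 with about the same barrier; in SMD acetonitrile leaves this step's barrier about the same.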